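`C=[C:7]1O[CH:6]=[C:2](N)[N:8]1C`

The bonds that change lie in a ring of four reacting atoms at the saddle point: C7, C6, C2 and N8. The labelled reaction is `C=[C:7]1O[CH:6]=[C:2](N)[N:8]1C>>C=[C:7]1O[CH:6]1/[C:2](N)=[N:8]/C`. In the reactant `C=[C:7]1O[CH:6]=[C:2](N)[N:8]1C` a five-membered ring holds an oxygen atom between C7 and C6, a double bond from C6 to C2, and the methylated nitrogen N8 between C2 and C7. C7 also carries a methylene group outside the ring, and C2 carries an amino group. On the way to the product `C=[C:7]1O[CH:6]1/[C:2](N)=[N:8]/C`, C7-C6 forms. N8-C7 breaks. C2-C6 drops to a single bond, and N8-C2 rises to a double bond. What remains around the oxygen atom is a three-membered ring of C7, oxygen and C6, still bearing the methylene group, with an amidine side chain attached at C6.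

The saddle point and the minima on both sides were optimised at B3LYP-D3(BJ)/def2-SVP; each of the other levels is a single point on those geometries. How high is the barrier of this step, and how does its value depend on the level chosen for the energy? A convention is needed at this point: barriers are counted from the minimum at the reactant end of the path; unless something else is named they are given in electronic energy, in the gas phase, at B3LYP-D3(BJ)/def2-SVP.

The shifts are taken from the level of the geometries, beginning with the level of the same basis set. For the energies of this step, going from B3LYP-D3(BJ)/def2-SVP to B3LYP/def2-SVP//B3LYP-D3(BJ)/def2-SVP, in electronic energy in the gas phase, lowers the barrier, counted from the minimum at the reactant end of the path, by 1.1 kcal/mol. Next comes a level of another name, for which going from B3LYP-D3(BJ)/def2-SVP to M06-2X/def2-TZVP//B3LYP-D3(BJ)/def2-SVP, in electronic energy in the gas phase, moves the barrier, counted from the minimum at the reactant end of the path, by 0.5 kcal/mol, which counts as about the same. For the third of the single-point levels, going from B3LYP-D3(BJ)/def2-SVP to ωB97M-V/def2-TZVP//B3LYP-D3(BJ)/def2-SVP, in electronic energy in the gas phase, moves the barrier, counted from the minimum at the reactant end of the path, by 0.7 kcal/mol, which counts as about the same.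

The barriers themselves come in the same order: with the saddle point and the minima on both sides kept as optimised at B3LYP-D3(BJ)/def2-SVP, the barrier in electronic energy above the minimum at the reactant end of the path in the gas phase comes to 74.6 kcal/mol at B3LYP-D3(BJ)/def2-SVP, 73.5 kcal/mol at B3LYP/def2-SVP, 75.1 kcal/mol at M06-2X/def2-TZVP and 74.0 kcal/mol at ωB97M-V/def2-TZVP.

What separates the two minima in energy? At the level of the geometries the calculation gives a reaction energy in electronic energy between the minima at the two ends of the path at B3LYP-D3(BJ)/def2-SVP in the gas phase that comes to 21.8 kcal/mol. The first single point yields a reaction energy in electronic energy between the minima at the two ends of the path at B3LYP/def2-SVP//B3LYP-D3(BJ)/def2-SVP in the gas phase that comes to 20.5 kcal/mol. The second single point has a reaction energy in electronic energy between the minima at the two ends of the path at M06-2X/def2-TZVP//B3LYP-D3(BJ)/def2-SVP in the gas phase that comes to 18.1 kcal/mol. The third single point ends with a reaction energy in electronic energy between the minima at the two ends of the path at ωB97M-V/def2-TZVP//B3LYP-D3(BJ)/def2-SVP in the gas phase that comes to 18.2 kcal/mol.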